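`CC(C)C(=O)[N:3]=[O:7].C[OH:4]>>CC(C)C(=O)[N:3]([OH:7])[O:4]C` and `[O:6]=[CH2:12].O=[c:5]1nc[c:10]1=O>>O=[C:5]1N=C[C:10](=O)[O:6][CH2:12]1` are the first reaction and the second reaction of this comparison.

Two molecules enter the first reaction. One, `CC(C)C(=O)[N:3]=[O:7]`, is an acyl nitroso compound: an isopropyl group stands on a carbonyl carbon, and the same carbon carries the nitrogen N3, which is doubly bonded to the terminal oxygen O7. The other, `C[OH:4]`, is methanol, a methyl group on the oxygen O4, which holds the hydrogen H4. N3 has two neighbours in the starting molecule, the carbonyl carbon and O7. The alcohol adds across the nitrogen-oxygen double bond. N3-O4 forms, O7-H4 forms, O4-H4 breaks, and N3-O7 drops to a single bond. The hydrogen H4 passes from the oxygen of the alcohol to the oxygen of the nitroso group, while the methoxy group goes to nitrogen. At the saddle point the reacting atoms N3, O7, H4 and O4 form a ring of four atoms. The product `CC(C)C(=O)[N:3]([OH:7])[O:4]C` is one molecule, in which N3 bears three groups: the isobutyryl group, a hydroxyl group made of O7 and the former H4, and the methoxy group with O4. The carbonyl group, the isopropyl group and the methyl group pass through unchanged. New in the product are a hydroxyl group on nitrogen and a single bond from nitrogen to the methoxy oxygen; gone are the nitroso double bond and the hydroxyl group of the alcohol. Each barrier is counted from the separated molecules; all stand at ωB97M-V/def2-TZVP on geometries from B3LYP-D3(BJ)/def2-SVP in the gas phase. A frequency calculation at B3LYP-D3(BJ)/def2-SVP gives the zero-point and thermal terms; the temperature is 298.15 K. For the first reaction, in kcal/mol: 39.2 in electronic energy, 38.7 with zero-point energy, 37.7 as an enthalpy, 50.7 as a free energy (harmonic, 1 atm), 49.0 as a free energy (low modes after Grimme, 1 M).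

The second reaction also takes in two molecules. `[O:6]=[CH2:12]` is formaldehyde, the methylene carbon C12 doubly bonded to the oxygen O6. Its partner is a four-membered ring of three carbon atoms and one nitrogen atom. In `O=[c:5]1nc[c:10]1=O` the neighbouring ring carbons C5 and C10 each carry an exocyclic oxygen; C5 is also joined to the ring nitrogen, and C10 to the ring carbon that holds the one hydrogen of this molecule. Formaldehyde inserts into the bond between the two carbonyl carbons. C10-O6 forms, C12-C5 forms, C10-C5 breaks, and C12-O6 drops to a single bond. At the saddle point the reacting atoms C10, O6, C12 and C5 form a ring of four atoms. In the product `O=[C:5]1N=C[C:10](=O)[O:6][CH2:12]1` O6 and C12 stand between C10 and C5. The ring has gone from four members to six. C10, now bonded to O6, is the carbonyl carbon of a ring ester, and C5 is a carbonyl carbon between the nitrogen and the methylene group C12. Both hydrogens of formaldehyde remain on C12, and the ring hydrogen stays on its carbon. The second reaction's barrier in kcal/mol: electronic energy 38.6; with zero-point energy 39.3; enthalpy 38.6; free energy (harmonic, 1 atm) 50.2; free energy (low modes after Grimme, 1 M) 48.4. From 1 atm to 1 M both free-energy barriers fall by 1.9 kcal/mol at 298.15 K (RT ln 24.46): in each reaction two molecules become one saddle point. The low modes' treatment after Grimme moves the first reaction's barrier by +0.2 and the second's by +0.1 kcal/mol in the last step, apart from the standard state.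

Read off the drawings, the two reactions share a plan. A double bond to oxygen in one molecule opens to a single bond, a single bond in the other molecule breaks, and the two ends of the broken bond are attached to the two atoms of the former double bond. In both, the four atoms involved close a ring of four at the saddle point, and one product results. They differ in much else. The first reaction adds an open-chain alcohol to a nitroso group and leaves an open-chain product; the second cuts a carbon-carbon bond of a ring and widens the ring by two atoms. The first makes a nitrogen-oxygen and an oxygen-hydrogen bond, the second a carbon-oxygen and a carbon-carbon bond. Of the points on which the pair is compared, one or more of the bonds that form or break in the first reaction end at a hydrogen atom, in the second reaction none does; both start from two molecules and end as one. For the addition of methanol to the nitroso group against the insertion of formaldehyde into the ring, counted as the first reaction's barrier less the second's, the gap is +0.6 kcal/mol in electronic energy and +0.6 kcal/mol in free energy (low modes after Grimme, 1 M): it has moved by no more than 1.0 kcal/mol. In the calculation, zero-point energy shifts the first reaction's barrier by -0.5 and the second reaction's by +0.7 kcal/mol; 1.2 kcal/mol lies between the two steps, and the lower one is the first reaction's. Eleven bonds to hydrogen can be counted in the drawings of the acyl nitroso compound and methanol, three in formaldehyde and the ring; above 2,500 cm-1 the first reaction has eleven modes in the two separate molecules and ten at the saddle point, the second three and three; in both the first count equals the number of bonds to hydrogen atoms. Sorted by wavenumber, of the two zero-point steps the modes above 2,500 cm-1 give -5.1 in the first reaction and +0.3 kcal/mol in the second, 5.4 kcal/mol apart, the lower in the first reaction; all other modes together give +4.6 in the first and +0.4 kcal/mol in the second. Among computed pairs of reactions, the zero-point step is the lower where a hydrogen is among the atoms whose bonds form or break, as in 72 of 100 pairs of this kind. Methanol hands its hydrogen to the nitroso oxygen, and the first reaction's zero-point step, -0.5 kcal/mol, lies between the first and the last tenth of the 241 reactions from two molecules, where a hydrogen goes from oxygen to oxygen: median +0.1, first and last tenth -1.2 and +1.2 kcal/mol. Formaldehyde keeps both of its hydrogens on carbon while the ring opens, and +0.7 kcal/mol is the second reaction's zero-point step; the 346 reactions from two molecules with no hydrogen among the atoms whose bonds form or break, whose changing bonds close a ring of four, have a median of +1.3, with the first tenth at +0.5 and the last at +2.3 kcal/mol: it lies between the two tenths.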